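Look, class, at the groups that sit on and next to the reacting atoms in this reaction: `C[C@H:3]([CH3:8])[S@:1](c1ccc(OC(F)(F)F)cc1)=[O:9]>>C[CH:3]=[CH2:8].FC(F)(F)Oc1ccc([S:1][OH:9])cc1`. As drawn, from left to right, this step is a sulfoxide syn elimination.

What sits on the sulfur, S1? You find three partners: the oxygen O9, drawn with a double bond; C3; and an aryl ring that carries a trifluoromethoxy group para to the sulfur. And what sits on C3? It holds one hydrogen, an unlabelled methyl group and C8, a methyl carbon whose hydrogens include H8. You are looking at an aryl isopropyl sulfoxide, with S1 drawn as a stereocentre.

Which bonds change? H8 passes from C8 to O9: H8-O9 forms and H8-C8 breaks. C3-S1 breaks in the same step, and C8-C3 rises to a double bond. Two molecules stand on the right. The first is propene, `[CH2:8]=[CH:3]C`, with C3 and C8 as its alkene carbons and the unlabelled methyl group on C3. The second is `[OH:9][S:1]c1ccc(OC(F)(F)F)cc1`, where S1 keeps the aryl ring and O9, and O9 now carries the former H8. And the sulfur-oxygen bond? It is drawn double on the left and single on the right.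

Nothing was optimised in a solvent model: the gas-phase geometries are kept, and the energy in such a model is computed on them as they are; the zero of every barrier is the reactant at its lowest located minimum; every barrier here is an electronic energy at B3LYP-D3(BJ)/def2-SVP. In a conductor-like polarizable continuum model of acetonitrile this step's barrier is 24.3 kcal/mol; in the SMD (solvation model based on density) continuum model of acetonitrile it is 23.4 kcal/mol; that makes a shift of -0.9 kcal/mol. With 96 steps of this class counted, the median of the shifts is -0.8 kcal/mol, and -1.0 kcal/mol to -0.4 kcal/mol is the span of eight in ten; this step is one of the counted; it lies within that span. Turning to a further step of this class, take 0.8 kcal/mol off its barrier in the conductor-like model of acetonitrile to estimate the one in the SMD model of acetonitrile, the margin being 0.4 kcal/mol, the span's greatest distance from the median; the margin is on the shift alone, not on how true either model is. Worked through for this step, 24.3 kcal/mol less 0.8 kcal/mol equals 23.5 kcal/mol, and the calculation in the SMD model of acetonitrile has 23.4 kcal/mol; the two lie 0.1 kcal/mol apart, inside the margin; had nothing been taken off, 0.9 kcal/mol would lie between the two. On the same geometries the more reliable ωB97M-V/def2-TZVP puts this step's gas-phase barrier 12.6 kcal/mol higher than B3LYP-D3(BJ)/def2-SVP does.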